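Let us put the step on the board and read it from left to right: `CO[C@:4]1(c2ccncc2)[CH:1]=[CH:9][C:8]1=O>>CO/[C:4](c1ccncc1)=[CH:1]\[CH:9]=[C:8]=O`. The forecaster reasoned that the ring would open as C8-C4 stretched, and that the pi system of the ring would reorganise along with it. The step drawn here, read from left to right, is an electrocyclic ring opening of a cyclobutenone to a vinylketene.

Let us read the drawing together before we go on with that reasoning. The reactant has a four-membered ring. Walking round it we meet C4, C1, C9 and C8, and C8 is joined back to C4. C8 is the carbonyl carbon, C1 and C9 share the ring double bond, and C4 carries the methoxy group and the pyridyl group. On the right of the arrow C8-C4 is lost, C1-C4 rises to a double bond, C9-C1 drops to a single bond and C8-C9 rises to a double bond, so C8 ends up as the ketene carbon.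

The forecaster mistakenly expected the methoxy group to turn outward during the opening; in the step as drawn, that group turns inward and ends up cis to C9. Assuming an outward turn, the forecaster reasoned that the lone pair of that oxygen would stabilise the transition state through the developing end of the breaking bond. The forecaster thought the pyridyl group would help too, by delocalising the double bond developing at C4. It argued that the carbonyl at C8 would lower the cost further, since the forming ketene would be stabilised. The forecaster concluded that the barrier should lie clearly below that of a plain cyclobutene. The forecaster pictured the breaking bond stretched at the transition state, with the ring still recognisable. It judged that the transition state would be central, with the twisting of the ring ends in mid-course.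

Now we open the calculation. For the energies we agree on one convention: energies are given in electronic energy at M06-2X/def2-TZVP//B3LYP-D3(BJ)/def2-SVP in the gas phase, unless something else is named, and a barrier is counted from the minimum at the reactant end of the path. What does the path look like? The path runs in one stage. The saddle point on it carries a single imaginary frequency of 656i cm-1.

How high is the climb from the ring? For the opening of C8-C4 the calculation gives a barrier of 30.7 kcal/mol in electronic energy above the minimum at the reactant end of the path at M06-2X/def2-TZVP//B3LYP-D3(BJ)/def2-SVP in the gas phase. The blind forecast of 25.0 kcal/mol for the barrier in electronic energy above the minimum at the reactant end of the path at M06-2X/def2-TZVP//B3LYP-D3(BJ)/def2-SVP in the gas phase lies 5.7 kcal/mol under the calculated value. And the two ends of the path, set against each other? The energy balance of the step is a -12.4 kcal/mol reaction energy in electronic energy between the minima at the two ends of the path at M06-2X/def2-TZVP//B3LYP-D3(BJ)/def2-SVP in the gas phase.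

Now to the bond that breaks. The optimised structures give C8-C4 measuring 1.60 Å at the reactant end of the path and C8-C4 measuring 2.15 Å at the transition state. The forecast of 2.05 Å for C8-C4 is 0.10 Å shorter than the calculated value and counts as a hit.

Next we turn from lengths to electrons. The bond orders are of Wiberg's kind, in the IAO basis and the charges are IAO charges, at B3LYP-D3(BJ)/def2-SVP. The two carbons of the breaking bond come in with C8 with a charge of 0.35 e at the reactant end of the path and C4 with a charge of 0.16 e. The same pair then stands as C8 with a charge of 0.36 e at the transition state and C4 with a charge of 0.12 e.

Now the bonds themselves. On the board we write C8-C4 with a bond order of 0.37 and C8-C9 with a bond order of 1.30. Beside them go C1-C4 with a bond order of 1.20 and C9-C1 with a bond order of 1.48. C8-C4 stands at 60% of its change in bond order. The blind forecast that the transition state would be central does not hold: this is a late transition state.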